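At the reactant end of the path two separate molecules lie side by side. One is `[CH2:1]=[N+:6]=[N-:2]`, a chain of three heavy atoms in which the methylene carbon C1 is joined to the central nitrogen N6, drawn with a positive formal charge, and N6 is joined to the terminal nitrogen N2, drawn with a negative one. The other is `CO[C:3](C)=[CH2:9]`, an alkene whose inner carbon C3 carries a methyl group and a methoxy group, while its outer carbon C9 is a plain methylene end. The product is `CO[C@:3]1(C)[CH2:1][N:6]=[N:2][CH2:9]1`, a ring of five atoms.

Reading the two drawings against each other gives the list of changes. C1-C3 forms and N2-C9 forms, so each end of the three-atom chain is tied to one carbon of the alkene. C1-N6 drops to a single bond, and C3-C9 drops to a single bond as well. N6 and N2 remain joined by a double bond in the ring, and the formal charges are gone. The methoxy and methyl groups stay on C3, which ends as a ring carbon with four neighbours. At the saddle point the reacting atoms C1, N6, N2, C9 and C3 form a ring of five atoms.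

Several things are open. How many stages does the path have? Where on it does the transition state lie? How high is the barrier? How far apart are the atoms of the two new bonds at each point?

A word on terms comes before the path itself: by bond order is meant the Wiberg bond order in the IAO basis, by charge the IAO charge. For the energies, the level is B3LYP-D3(BJ)/def2-SVP in the gas phase and the energies are given in electronic energy, unless something else is named; a barrier is counted from the complex of the two partners. On the number of stages, the path runs in one stage.

The place to look on the way up is the pair of gaps between the chain ends and the alkene carbons. 23% into the stretch of the path in which the bonds change, the electronic energy at B3LYP-D3(BJ)/def2-SVP in the gas phase stands at 23.0 kcal/mol above the complex of the two partners; C1-C3 is 2.37 Å long (bond order 0.18), N2-C9 is 2.40 Å long (0.16).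

The next thing to look for is the top of the profile. In the calculation, the transition state comes at 38% of the stretch of the path in which the bonds change, and judged by how far the bond changes have come, the transition state is early. The climb to that point comes out as a barrier of 26.1 kcal/mol in electronic energy above the complex of the two partners at B3LYP-D3(BJ)/def2-SVP in the gas phase. A single-point energy on the same geometries gives a barrier of 28.1 kcal/mol in electronic energy above the complex of the two partners at ωB97M-V/def2-TZVP//B3LYP-D3(BJ)/def2-SVP in the gas phase.

Beyond the top, the question is where each new bond reaches the midpoint of its change. For the carbon-carbon contact, C1-C3 is half changed at 46% of the stretch of the path in which the bonds change. For the nitrogen-carbon contact, N2-C9 is half changed at 50% of that stretch.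

What remains is the product side of the path, where the same two distances and the energy are worth reading again. 73% into the stretch of the path in which the bonds change, the electronic energy at B3LYP-D3(BJ)/def2-SVP in the gas phase stands at 8.2 kcal/mol above the complex of the two partners; C1-C3 is 1.79 Å long (bond order 0.81), N2-C9 is 1.95 Å long (0.75).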